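Notes to self on the ring opening of `CC(=O)[C:5]1(O)[O:3][C:1](C)=[CH:8]1` to `CC(=O)/[C:5](O)=[CH:8]/[C:1](C)=[O:3]`.

Start with what sits where in the drawing. The reactant holds a small ring made of C5, O3, C1 and C8. C5 carries two groups outside the ring, an acetyl group and a hydroxyl group, and inside the ring it is joined to O3 and to C8. C1 carries a methyl group and is drawn with a double bond to C8. C8 carries only a hydrogen. O3 bridges C5 and C1.

Now the product. The chain is open, and O3 has become the oxygen of a ketone on C1. So C5-O3 breaks. C1-O3 rises to a double bond. C1-C8 drops to a single bond. C5-C8 rises to a double bond. Four bonds change in the same step, and C5 keeps its acetyl and hydroxyl groups throughout. At the saddle point the reacting atoms form a ring of four atoms.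

The geometries of the saddle point and of the minima on both sides come from B3LYP-D3(BJ)/def2-SVP; the other levels are single points on those geometries.

Questions I want answered. How high is the barrier to this opening? How much does that number move when the dispersion term is left out? How much does it move with another level altogether? What does the reaction energy come to at each level?

Convention before any energy: the level is B3LYP-D3(BJ)/def2-SVP in the gas phase and the energies are given in electronic energy, unless something else is named; a barrier is counted from the minimum at the reactant end of the path.

Barriers, level by level: on the geometries optimised at B3LYP-D3(BJ)/def2-SVP, the saddle point's and those of the minima on both sides, the barrier in electronic energy above the minimum at the reactant end of the path in the gas phase comes to 18.1 kcal/mol at B3LYP-D3(BJ)/def2-SVP, 19.0 kcal/mol at B3LYP/def2-SVP and 25.6 kcal/mol at M06-2X/def2-TZVP.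

Next the reaction energies, in the same order. The calculation gives a reaction energy in electronic energy between the minima at the two ends of the path at B3LYP-D3(BJ)/def2-SVP in the gas phase that comes to -42.2 kcal/mol. With the dispersion term left out it gives a reaction energy in electronic energy between the minima at the two ends of the path at B3LYP/def2-SVP//B3LYP-D3(BJ)/def2-SVP in the gas phase that comes to -41.9 kcal/mol. The third level gives a reaction energy in electronic energy between the minima at the two ends of the path at M06-2X/def2-TZVP//B3LYP-D3(BJ)/def2-SVP in the gas phase that comes to -34.1 kcal/mol.

Now the shifts of the barrier. For the dispersion term, the calculation says that at B3LYP-D3(BJ)/def2-SVP, in electronic energy, the D3(BJ) dispersion term moves the barrier, counted from the minimum at the reactant end of the path, by 0.9 kcal/mol, which counts as about the same. For the third level, in electronic energy in the gas phase, the change from B3LYP-D3(BJ)/def2-SVP to M06-2X/def2-TZVP//B3LYP-D3(BJ)/def2-SVP raises the barrier, counted from the minimum at the reactant end of the path, by 7.5 kcal/mol.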